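`O=C(C(F)(F)F)[C:6]#[N+:7][S-:5].C1C[C:2](=[O:9])CCO1`

Notes to self, straight from the drawing. On the left, C6 sits between N7 and a carbonyl carbon that bears a trifluoromethyl group, in `O=C(C(F)(F)F)[C:6]#[N+:7][S-:5]`, and the partner is the ketone `C1C[C:2](=[O:9])CCO1`, whose carbonyl carbon C2 has a methylene carbon on each side. The right side is one molecule, `O=C(C(F)(F)F)[C:6]1=[N:7][S:5][C:2]2(CCOCC2)[O:9]1`. As drawn, from left to right, this step is a 1,3-dipolar cycloaddition of a nitrile sulfide to a carbonyl group.

In the nitrile sulfide the atoms run C6, N7, S5: C6 is triple-bonded to N7, N7 carries a formal plus charge, and S5 is a terminal sulfur with a formal minus charge. The ketone's ring has six members, and the atom across from its carbonyl carbon is an ether oxygen. O9 is the carbonyl oxygen, double-bonded to C2. Two bonds form: C6-O9 joins the carbon end of the nitrile sulfide to the carbonyl oxygen, and S5-C2 joins the sulfur end to the carbonyl carbon. C6-N7 is drawn triple on the left and double on the right, and O9-C2 drops to a single bond. The product has a new ring of five members, holding one oxygen, one nitrogen, one sulfur and two carbons. This ring and the old six-membered ring share one atom. That shared atom is C2, which now carries O9, S5 and the two methylene carbons. C6 now has O9 as a neighbour beside N7 and the carbonyl carbon of its side group. S5 now has two neighbours, and the product is drawn with no formal charges.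

Reaction energies are differences between the separate, relaxed molecules of the two sides; only the level of the energy changes: the geometries are those of B3LYP-D3(BJ)/def2-SVP; the comparison is of electronic energies in the gas phase. This step's reaction energy is -34.8 kcal/mol at B3LYP-D3(BJ)/def2-SVP and -44.3 kcal/mol at ωB97M-V/def2-TZVP: a shift of -9.5 kcal/mol. Within the class, over 63 counted steps, the shift has its median at -8.3 kcal/mol; -10.0 kcal/mol to -6.9 kcal/mol holds eight of ten; among those counted, this step lies inside that span. For a further step of this class, the reaction energy at ωB97M-V/def2-TZVP is estimated as the one at B3LYP-D3(BJ)/def2-SVP less 8.3 kcal/mol, give or take 1.7 kcal/mol (how far the span above reaches from its median); that margin is on the change of level alone. On this step: -34.8 kcal/mol less 8.3 kcal/mol gives -43.1 kcal/mol, against -44.3 kcal/mol at ωB97M-V/def2-TZVP; the difference, 1.2 kcal/mol, is inside the margin.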